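`COC(=O)[C:5]1=[CH:1][CH:3]=[CH:9]C1.C1COC([CH:7]=[O:4])O1`

Notes on this step, for later. The diene chain runs C5, C1, C3, C9 inside a five-membered ring. C5 carries the ester group, and C9 at the other end carries a hydrogen and sits next to the ring methylene. C7 is an aldehyde carbon, double-bonded to O4 and attached to the acetal carbon of a second five-membered ring, one with two oxygens.

As drawn: `COC(=O)[C:5]1=[CH:1][CH:3]=[CH:9]C1.C1COC([CH:7]=[O:4])O1>>COC(=O)[C@:5]12C[C@H:9]([CH:3]=[CH:1]1)[O:4][C@@H:7]2C1OCCO1`

As drawn, from left to right, this step is a hetero-Diels-Alder reaction of a diene with a heterodienophile.

Two bonds form, C5-C7 and C9-O4. C7-O4, C5-C1 and C3-C9 each drop to a single bond, and C1-C3 rises to a double bond.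

The forecaster reasoned that the aldehyde carbonyl would be weakly activated because the acetal ring would withdraw only weakly. It thought the ester group on C5 would lower the donor ability of the diene. It reasoned that the diene ring would keep the geometric cost low. The forecaster judged that trading the carbonyl pi bond and one carbon-carbon pi bond for two new sigma bonds would be favorable. It thought the bridged product and the lost conjugation between ester and diene would cost something.

The transition state is endo, and its reacting atoms form a ring of six atoms. For the energies, unless something else is named, barriers are counted from the separated molecules and given in electronic energy, in the gas phase, at ωB97M-V/def2-TZVP//B3LYP-D3(BJ)/def2-SVP.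

The calculation finds a 13.7 kcal/mol barrier in electronic energy above the separated molecules at ωB97M-V/def2-TZVP//B3LYP-D3(BJ)/def2-SVP in the gas phase. The blind forecast of 24.0 kcal/mol for the barrier in electronic energy above the separated molecules at ωB97M-V/def2-TZVP//B3LYP-D3(BJ)/def2-SVP in the gas phase lies 10.3 kcal/mol over the calculated value.

Now through the kinds of energy. With zero-point energy the step has a 16.0 kcal/mol barrier in electronic energy with zero-point energy above the separated molecules at ωB97M-V/def2-TZVP//B3LYP-D3(BJ)/def2-SVP in the gas phase. Enthalpy gives a 15.1 kcal/mol barrier in enthalpy above the separated molecules at ωB97M-V/def2-TZVP//B3LYP-D3(BJ)/def2-SVP in the gas phase.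

The free energy of activation is the difference in Gibbs free energy between the transition state and its starting point, the quantity that enters a rate expression. The harmonic treatment gives a 30.3 kcal/mol barrier in free energy (harmonic, 1 atm) above the separated molecules at ωB97M-V/def2-TZVP//B3LYP-D3(BJ)/def2-SVP in the gas phase. Treating the low modes after Grimme gives a 30.7 kcal/mol barrier in free energy (low modes after Grimme, 1 atm) above the separated molecules at ωB97M-V/def2-TZVP//B3LYP-D3(BJ)/def2-SVP in the gas phase. The change of standard state comes next, with a 28.4 kcal/mol barrier in free energy (harmonic, 1 M) above the separated molecules at ωB97M-V/def2-TZVP//B3LYP-D3(BJ)/def2-SVP in the gas phase. The Grimme treatment at that standard state has a 28.8 kcal/mol barrier in free energy (low modes after Grimme, 1 M) above the separated molecules at ωB97M-V/def2-TZVP//B3LYP-D3(BJ)/def2-SVP in the gas phase.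

Then the starting point of the count. The two partners also form a complex at the reactant end of the path, and this minimum is a zero of its own. From there the calculation has a 20.5 kcal/mol barrier in electronic energy above the complex of the two partners at ωB97M-V/def2-TZVP//B3LYP-D3(BJ)/def2-SVP in the gas phase. The same zero in free energy, low modes after Grimme, gives a 23.5 kcal/mol barrier in free energy (low modes after Grimme, 1 atm) above the complex of the two partners at ωB97M-V/def2-TZVP//B3LYP-D3(BJ)/def2-SVP in the gas phase.

Where the step leads. The step has a -14.8 kcal/mol reaction energy in electronic energy between the separate, relaxed molecules of the two sides at ωB97M-V/def2-TZVP//B3LYP-D3(BJ)/def2-SVP in the gas phase. The path has a -6.0 kcal/mol reaction energy in electronic energy between the minima at the two ends of the path at ωB97M-V/def2-TZVP//B3LYP-D3(BJ)/def2-SVP in the gas phase. The geometry level gives a -0.8 kcal/mol reaction energy in electronic energy between the minima at the two ends of the path at B3LYP-D3(BJ)/def2-SVP in the gas phase. The blind forecast of -14.0 kcal/mol for the reaction energy in electronic energy between the separate, relaxed molecules of the two sides at ωB97M-V/def2-TZVP//B3LYP-D3(BJ)/def2-SVP in the gas phase lies 0.8 kcal/mol over the calculated value and counts as a hit.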